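Here is the step, and you begin with what sits at its reacting atoms: `COc1ccc([C:1]2=[CH:7][CH2:5][C:2](=[O:4])[CH2:3]2)cc1>>COc1ccc([C:1]([CH:7]=[CH2:5])=[CH2:3])cc1.[C-:2]#[O+:4]`. The step drawn here, read from left to right, is a cheletropic loss of carbon monoxide from a cyclic ketone to a diene. What is the molecule on the left? It is a five-membered ring of C1, C7, C5, C2 and C3. C2 is the ketone carbon, double-bonded to O4, and its two ring neighbours are the methylene carbons C3 and C5. C3 is joined to C1, and C5 is joined to C7. C1 and C7 share the ring's double bond; C1 bears a para-methoxyphenyl group and C7 bears one hydrogen. What stands on the right? There are two molecules. One is `[CH2:5]=[CH:7][C:1](=[CH2:3])c1ccc(OC)cc1`, an open chain running C3, C1, C7, C5, with methylene ends at C3 and C5 and the aryl group on C1. The other is carbon monoxide, `[C-:2]#[O+:4]`, made of C2 and O4, drawn with a triple bond, a formal minus on C2 and a formal plus on O4. Which bonds are gone? C5-C2 breaks and C3-C2 breaks. Which are new? No pair of atoms bonds here that was apart on the left. C1-C3 rises to a double bond, C5-C7 rises to a double bond, and C7-C1 drops to a single bond.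

The geometries come from B3LYP-D3(BJ)/def2-SVP and stay the same at both levels; the comparison is of electronic energies in the gas phase; each reaction energy is taken between the separate, relaxed molecules of the two sides. For this step the calculation gives a reaction energy of 25.8 kcal/mol at M06-2X/def2-TZVP and of 26.7 kcal/mol at ωB97M-V/def2-TZVP: a shift of +0.9 kcal/mol. Within the class, over 454 counted steps, the shift has its median at +1.8 kcal/mol; +1.0 kcal/mol to +2.6 kcal/mol holds eight of ten; this step is among those counted and lies under that span. Given a further step of the class, its reaction energy at M06-2X/def2-TZVP plus 1.8 kcal/mol stands for the one at ωB97M-V/def2-TZVP, allowing 0.8 kcal/mol (how far that span reaches from its median); that margin is on the change of level alone. On this step: 25.8 kcal/mol plus 1.8 kcal/mol gives 27.6 kcal/mol, where ωB97M-V/def2-TZVP gives 26.7 kcal/mol, a gap of 0.9 kcal/mol, outside the margin.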